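The methyl member: `CO/[CH:7]=[CH:4]/[CH:1]=[CH:6]/C.C[CH:8]=[O:5]>>CO[C@@H:7]1[CH:4]=[CH:1][C@H:6](C)[O:5][C@H:8]1C`. The trifluoromethyl member: `CO/[CH:7]=[CH:4]/[CH:1]=[CH:6]/C.FC(F)(F)[CH:8]=[O:5]>>CO[C@@H:7]1[CH:4]=[CH:1][C@H:6](C)[O:5][C@H:8]1C(F)(F)F`. The two reactions shown share their class: either one, taken from left to right as drawn, is a hetero-Diels-Alder reaction of a diene with a heterodienophile.

One group is swapped: the methyl group on C8 of the methyl member is a trifluoromethyl group in the trifluoromethyl member. On the left-hand side of each reaction stand two molecules. One is the diene, the same in both members: a chain of four carbons, C7, C4, C1 and C6, with double bonds C7-C4 and C1-C6, a methoxy group on C7 and a methyl group on C6. The other is the aldehyde, with its double bond between C8 and O5; C8 carries the swapped group. On the right-hand side stands one molecule, a ring of six atoms, five carbons and one oxygen, running C7, C4, C1, C6, O5, C8. Two bonds are new in it: C7-C8 forms and C6-O5 forms. Three double bonds are gone: C7-C4, C1-C6 and C8-O5 each drops to a single bond. C4-C1 rises to a double bond, the one double bond of the ring. The swapped group sits directly on C8 on both sides, an atom whose bonds change: on the left on the carbon of the aldehyde, on the right on the ring carbon between O5 and C7.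

Right-hand side less left-hand side, taken between the separate, relaxed molecules of the two sides: that is either member's reaction energy; a difference of 1.0 kcal/mol or less is too close to call; above that, the lower reaction energy is the more negative or less positive one; the same structures, those optimised at B3LYP-D3(BJ)/def2-SVP, are used at both levels; the reaction energies compared are electronic ones, for the gas phase. The reaction energies at M06-2X/def2-TZVP are -21.7 kcal/mol (the methyl member) and -30.4 kcal/mol (the trifluoromethyl member), so that the trifluoromethyl member lies 8.7 kcal/mol lower. The methyl member has a reaction energy of -22.3 kcal/mol at ωB97M-V/def2-TZVP, the trifluoromethyl member one of -30.7 kcal/mol; the two differ by 8.4 kcal/mol, with the trifluoromethyl member the lower. The difference, the trifluoromethyl member's reaction energy less the methyl member's, is itself a reaction energy: that of a formal exchange, the trifluoromethyl member's reaction run forwards and the methyl member's run backwards. The shifts from M06-2X/def2-TZVP to ωB97M-V/def2-TZVP are -0.6 kcal/mol (the methyl member) and -0.3 kcal/mol (the trifluoromethyl member); the difference between the two changes by 0.3 kcal/mol, from -8.7 kcal/mol to -8.4 kcal/mol. In this class, where 527 pairs of 530 reactions are counted, the median shift of a reaction energy is 0.7 kcal/mol in size, the median change of a difference 0.2 kcal/mol; eight in ten differences change by 0.5 kcal/mol or less; a lower member can be named at M06-2X/def2-TZVP in 373 pairs: at ωB97M-V/def2-TZVP the same member is lower in 354, the other in none, and the call is too close in 19; that count includes this pair. For one more pair from the class, the difference at ωB97M-V/def2-TZVP can be put equal to the one at M06-2X/def2-TZVP, a rule that is off by 0.5 kcal/mol or less eight times out of ten; the lower member stays the lower in 354 of 373 pairs that can be ranked; the 0.2 kcal/mol of a difference compares with 0.7 kcal/mol for a reaction energy on its own: at least double; the accuracy of either level is not what these counts test. For this pair the rule is off by 0.3 kcal/mol, a miss within the 0.5 kcal/mol that covers eight pairs in ten; the ranking is the same both times: the trifluoromethyl member lies lower at M06-2X/def2-TZVP and at ωB97M-V/def2-TZVP.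

How often such an estimate holds was counted on some computed cases of the class; for further cases it may hold less often.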